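Notes on one fork. Two molecules go in on both paths: the sulfine `C/[C:8](=[S+:4]\[O-:2])C1OCCO1` and the alkyne `[CH:5]#[C:1]CO`. Reading the sulfine off the drawing: C8 carries a methyl group and a five-membered ring with two oxygens, C8 is double-bonded to S4, S4 has the positive formal charge, and O2 on S4 has the negative one. The reacting unit is the chain C8, S4, O2, with C8 and O2 as its two ends. The alkyne offers two carbons: C1, which carries the hydroxymethyl group, and C5, which carries a hydrogen. Two ends meet two carbons, and there are two ways to pair them. The path names say where C1, the substituted carbon, ends up.

One pairing is `C/[C:8](C1OCCO1)=[S+:4]\[O-:2].OC[C:1]#[CH:5]>>C[C@@:8]1(C2OCCO2)[S:4][O:2][C:1](CO)=[CH:5]1`. Here C8-C5 forms and O2-C1 forms, C1 ends up on oxygen, and the product is `C[C@]1(C2OCCO2)C=C(CO)OS1`. The substituted carbon at oxygen path: this sulfine has two forms, and this step starts from the one with the larger group on carbon across from the oxygen; its barrier and reaction energy count from that form alone.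

The other pairing is `C/[C:8](C1OCCO1)=[S+:4]\[O-:2].OC[C:1]#[CH:5]>>C[C@:8]1(C2OCCO2)[S:4][O:2][CH:5]=[C:1]1CO`. Here C8-C1 forms and O2-C5 forms, C1 ends up on C8, and the product is `C[C@]1(C2OCCO2)SOC=C1CO`. The substituted carbon at carbon path: this sulfine has two forms, and this step starts from the one with the larger group on carbon across from the oxygen; its barrier and reaction energy count from that form alone.

Both products are five-membered rings made of C8, S4, O2 and the two alkyne carbons. Both have a double bond between C1 and C5, where the alkyne had a triple bond. On both paths C8-S4 drops to a single bond. The kinds of new bond are the same too: one carbon-carbon and one carbon-oxygen. What differs is which alkyne carbon gets which partner, and with it where the hydroxymethyl group sits: on the ring carbon bonded to O2 in one product, on the ring carbon bonded to C8 in the other.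

That leaves four things open. How far have the new bonds come at each transition state? How high is each barrier? Do the two new bonds of a path move evenly, or does one run ahead? And do the two ring products differ in energy?

Both transition states share one shape: the reacting atoms form a ring of five atoms. A convention for the bond talk: bond orders are Wiberg bond orders in the IAO basis, at B3LYP-D3(BJ)/def2-SVP. Take the pairing with C1 on oxygen. C8-C5 stands at 43% of its change in bond order at the transition state of the substituted carbon at oxygen path, and O2-C1 stands at 22% of its change in bond order. Now the pairing with C1 on C8. C8-C1 stands at 34% of its change in bond order at the transition state of the substituted carbon at carbon path, and O2-C5 stands at 29% of its change in bond order.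

Next, the heights. Energies are given in electronic energy at ωB97M-V/def2-TZVP//B3LYP-D3(BJ)/def2-SVP in the gas phase and a barrier is counted from the separated molecules, unless something else is named. Setting the two saddle points next to each other, going from the substituted carbon at carbon path to the substituted carbon at oxygen path lowers the barrier in electronic energy above the separated molecules at ωB97M-V/def2-TZVP//B3LYP-D3(BJ)/def2-SVP in the gas phase by 5.8 kcal/mol, from 23.9 kcal/mol to 18.1 kcal/mol. The substituted carbon at oxygen path is favoured over the substituted carbon at carbon path, of the paths computed.

What sets the two transition states apart? Start with the overall amount of bond making at the saddle point. The mean share of their change in bond order that the two forming bonds have made at the transition state of the substituted carbon at carbon path, 32%, and that at the transition state of the substituted carbon at oxygen path, 32%, are about the same. Then the evenness within each pair of new bonds. The synchronicity at the transition state of the substituted carbon at oxygen path, 0.68, is smaller than that at the transition state of the substituted carbon at carbon path, 0.92. For the pair C8-C5 and O2-C1, which bond has come further? At the transition state of the substituted carbon at oxygen path, O2-C1 is less advanced than C8-C5. And where along the path do the saddle points sit? The transition state is early in both paths.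

Now the two ring products. The reaction energy in electronic energy between the separate, relaxed molecules of the two sides at ωB97M-V/def2-TZVP//B3LYP-D3(BJ)/def2-SVP in the gas phase on the substituted carbon at carbon path, -55.9 kcal/mol, and that on the substituted carbon at oxygen path, -55.0 kcal/mol, are about the same. One last look at the two barriers, for my own reference: the barrier in electronic energy above the separated molecules at B3LYP-D3(BJ)/def2-SVP in the gas phase on the substituted carbon at oxygen path, 5.3 kcal/mol, is lower than that on the substituted carbon at carbon path, 11.5 kcal/mol.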